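In the step `CC(C)(C)[C@@H:5]([CH:2]=[CH2:7])[O:9][C:1](C(Cl)(Cl)Cl)=[NH:6]>>CC(C)(C)/[CH:5]=[CH:2]/[CH2:7][NH:6][C:1](C(Cl)(Cl)Cl)=[O:9]`, a tert-butyl group sits on C5 and a trichloromethyl group sits on C1. The step drawn here, read from left to right, is a [3,3]-sigmatropic rearrangement of an allylic imidate to an amide (the Overman type). The reactant `[CH2:7]=[CH:2][C@@H:5]([O:9][C:1](=[NH:6])C(Cl)(Cl)Cl)C(C)(C)C` is an imidate: C1 carries the trichloromethyl group, a double bond to N6, which bears one hydrogen, and a single bond to O9. O9 links C1 to C5, a stereocentre that also holds one hydrogen, the tert-butyl group and the vinyl carbon C2. C2 is doubly bonded to the terminal methylene carbon C7. The product `CC(C)(C)/[CH:5]=[CH:2]/[CH2:7][NH:6][C:1](=[O:9])C(Cl)(Cl)Cl` is an amide with no stereocentre, and its nitrogen N6 carries one hydrogen and the methylene carbon C7. Between these two structures, N6-C7 forms and O9-C5 breaks. C1-O9 rises to a double bond and N6-C1 drops to a single bond. C5-C2 rises to a double bond, drawn E, and C2-C7 drops to a single bond. No structure was relaxed in a solvent model: each such model acts on the gas-phase geometries as they are; barriers are told in electronic energy, at B3LYP-D3(BJ)/def2-SVP; as its zero a barrier has the reactant at its lowest located minimum. From the gas phase to a conductor-like polarizable continuum model of acetonitrile this step's barrier goes from 27.7 kcal/mol to 25.5 kcal/mol, and the shift is -2.2 kcal/mol. Across the 395 steps counted in this class, the shift of the barrier has -1.9 kcal/mol as its median and -3.3 kcal/mol to -0.4 kcal/mol as the span of eight in ten; this step belongs to those counted and lies within that span. As for a further step of this class, its barrier in the gas phase less 1.9 kcal/mol stands for the one in the conductor-like model of acetonitrile; the margin on that is 1.5 kcal/mol, the farthest that the span runs from its median; the margin speaks of the shift alone and leaves open whether the continuum model is right; the margin of this class is larger than half of its median shift (1.5 kcal/mol against 1.9 kcal/mol): in eight of ten counted steps the barrier shifts the same way, by -3.3 kcal/mol at one end and -0.4 kcal/mol at the other. This step's barrier by the rule is 27.7 kcal/mol less 1.9 kcal/mol, which is 25.8 kcal/mol, and the calculation in the conductor-like model of acetonitrile has 25.5 kcal/mol, a distance of 0.3 kcal/mol, inside the margin; had nothing been taken off, 2.2 kcal/mol would lie between the two. The path computed for this step runs through the chair saddle point.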